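A: We start at the reactant end of the path, with the structure on the left of this reaction: `CO[C:9](=O)[C@@:3]1(C)[CH:6]=[CH:4][C:8]([N+](=O)[O-])=[CH:2]1>>CO[C:9](=O)[C@H:2]1[C:3](C)=[CH:6][CH:4]=[C:8]1[N+](=O)[O-]`.
B: Take me round the ring on the left.
A: It is a five-membered carbon ring: C3, C6, C4, C8, C2, and back to C3. C3 is the saturated ring carbon and holds a methyl group and the ester group, whose carbonyl carbon is C9. C6 and C4 share one ring double bond, C8 and C2 the other. C8 holds the nitro group, and C6, C4 and C2 each hold one hydrogen.
B: And the right side?
A: The ring is still five-membered, with the same atoms. C9 sits on C2, and C2 keeps its hydrogen, so C2 is now the saturated ring carbon. C3 keeps the methyl group, and C8 keeps the nitro group.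
B: Name the bonds that change, then.
A: One bond forms, C9-C2, and one breaks, C9-C3. In the ring, C3-C6 and C8-C4 rise to a double bond, while C2-C8 and C4-C6 drop to a single bond. The step drawn here, read from left to right, is a [1,5]-sigmatropic shift of an acyl group around a cyclopentadiene ring.
B: What do the numbers along the path refer to?
A: The level here is B3LYP-D3(BJ)/def2-SVP in the gas phase and the kind of energy electronic energy, save where another is named; a barrier is measured from the minimum at the reactant end of the path. The charges are IAO charges and the bond orders are of Wiberg's kind, in the IAO basis. Watch the two bonds at C9: 49% into the stretch of the path in which the bonds change, the electronic energy at B3LYP-D3(BJ)/def2-SVP in the gas phase stands at 23.5 kcal/mol above the minimum at the reactant end of the path; C9-C2 is 2.02 Å long (bond order 0.25), C9-C3 is 1.84 Å long (0.56).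
B: Where does the transition state lie?
A: The transition state comes at 57% of the stretch of the path in which the bonds change.
B: How far have the bond changes come at that point?
A: Judged by how far the bond changes have come at the transition state, 48% on average (under 40% early, over 60% late), the transition state is central; the per cent of the stretch says where it lies on the way, which is another measure.
B: How high does it stand?
A: The calculation finds a barrier in electronic energy above the minimum at the reactant end of the path at B3LYP-D3(BJ)/def2-SVP in the gas phase that comes to 25.5 kcal/mol. Beside it stands a barrier in electronic energy above the minimum at the reactant end of the path at ωB97M-V/def2-TZVP//B3LYP-D3(BJ)/def2-SVP in the gas phase that comes to 28.0 kcal/mol.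
B: Now C2 and C3 again: what do C9-C2 and C9-C3 look like further along?
A: Back at C9, 99% into the stretch of the path in which the bonds change, the electronic energy at B3LYP-D3(BJ)/def2-SVP in the gas phase stands at 4.5 kcal/mol above the minimum at the reactant end of the path; C9-C2 is 1.57 Å long (bond order 0.86), C9-C3 is 2.26 Å long (0.05). From the point at 99% of that stretch the energy has 10.7 kcal/mol yet to fall to the minimum at the product end of the path. The step carries a reaction energy of -6.2 kcal/mol in electronic energy between the minima at the two ends of the path at B3LYP-D3(BJ)/def2-SVP in the gas phase.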